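Question: how does the bridged lactone `CC(C)(C)C1=C[C@H]2C=C[C@]1(Cl)C(=O)O2` come apart into `O=C=O` and `CC(C)(C)c1ccccc1Cl`, and what does the passage cost?

Start with what the drawing shows. The labelled reactant is `CC(C)(C)[C:8]1=[CH:9][C@@H:2]2[O:4][C:5](=O)[C@@:10]1(Cl)[CH:11]=[CH:1]2`. C10 is a quaternary bridgehead: it bears the chlorine atom, it is bonded to the carbonyl carbon C5, and its ring neighbours are C8 and C11. C8 bears the tert-butyl group and is drawn with a double bond to C9. The other bridgehead, C2, is a methine carbon bonded to the ring oxygen O4, to C9 and to C1. C1 and C11 share the second double bond of the drawing. The bridge between the two bridgeheads consists of O4 and C5. To release that bridge, C10-C5 breaks and C2-O4 breaks. The six carbons that remain are those of the benzene ring of the product, with chlorine and the tert-butyl group on neighbouring positions.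

What would one expect from the structures alone? The forecaster reasoned that both bonds to the bridge would open in a single event, so that no intermediate would be needed and the path should run in one stage. It reasoned that a fragmentation with so much driving force should not have a late transition state. The forecaster judged it central all the same, because both bonds would have to loosen before the payoff from the new ring could be felt, and because C5 would have to move toward a linear arrangement. On the sequence, the forecaster argued that the bond at the fully substituted C10 should lengthen before the one at the plain methine C2, which it thought to be the stiffer of the two. The barrier was expected to be that of an ordinary extrusion of this gas from a bicyclic lactone, which the forecaster thought would be lowered somewhat by the payoff from the new ring and by the substituents.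

Now follow the path. Two conventions come in here: the bond orders are of Wiberg's kind, in the IAO basis and the charges are IAO charges, and what follows is electronic energy at B3LYP-D3(BJ)/def2-SVP in the gas phase wherever nothing else is named, with each barrier counted from the minimum at the reactant end of the path. Look at the two bonds to the bridge near the reactant end: 3% into the stretch of the path in which the bonds change, the electronic energy at B3LYP-D3(BJ)/def2-SVP in the gas phase stands at 3.7 kcal/mol above the minimum at the reactant end of the path; C10-C5 is 1.61 Å long (bond order 0.83), C2-O4 is 1.59 Å long (0.80). The next thing to find is the top of the profile, and the transition state comes at 35% of the stretch of the path in which the bonds change. There the calculation gives a barrier of 13.6 kcal/mol in electronic energy above the minimum at the reactant end of the path at B3LYP-D3(BJ)/def2-SVP in the gas phase. On the same geometries the second method yields a barrier of 18.4 kcal/mol in electronic energy above the minimum at the reactant end of the path at ωB97M-V/def2-TZVP//B3LYP-D3(BJ)/def2-SVP in the gas phase. How do the two bonds stand relative to each other at the top? At the transition state, C10-C5 is less advanced than C2-O4. Beyond the top, look again at the same two distances and at the energy: 73% into the stretch of the path in which the bonds change, the electronic energy at B3LYP-D3(BJ)/def2-SVP in the gas phase stands at 6.4 kcal/mol below the minimum at the reactant end of the path; C10-C5 is 2.17 Å long (bond order 0.19), C2-O4 is 2.16 Å long (0.09).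

That leaves the four verdicts. The blind forecast that the path would run in one stage holds: along the path the bonds change in one stage. As to where the top lies, the forecast that the transition state would be central does not hold: judged by how far the bond changes have come, the transition state is early. On the sequence of the two breaking bonds: the forecast that C10-C5 would change before C2-O4 along the path has the numbers leaning against it: they put C2-O4 ahead, though not by enough on every measure for a firm call. For the height of the climb, finally, the blind forecast of 28.0 kcal/mol for the barrier in electronic energy above the minimum at the reactant end of the path at B3LYP-D3(BJ)/def2-SVP in the gas phase came out 14.4 kcal/mol too high.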